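`COC(=O)[C:2](S(C)(=O)=O)=[N+:1]=[N-:6].FC(F)[C:5]#[CH:8]`

The diazo carbon C2 of `COC(=O)[C:2](S(C)(=O)=O)=[N+:1]=[N-:6]` carries two groups, a methyl ester and a methylsulfonyl group; N1 stands next to it, and N6 stands at the end of the three-atom chain. In the partner `FC(F)[C:5]#[CH:8]`, a terminal alkyne, C5 carries the difluoromethyl group and C8 carries one hydrogen. The two ends of the chain, C2 and N6, must each bond to one alkyne carbon, and two pairings are open. On the substituted carbon at nitrogen path, `COC(=O)[C:2](S(C)(=O)=O)=[N+:1]=[N-:6].FC(F)[C:5]#[CH:8]>>COC(=O)[C@:2]1(S(C)(=O)=O)[N:1]=[N:6][C:5](C(F)F)=[CH:8]1`, C2-C8 and N6-C5 form, and the product `COC(=O)[C@@:2]1(S(C)(=O)=O)[CH:8]=[C:5](C(F)F)[N:6]=[N:1]1` has C5 next to N6. On the substituted carbon at carbon path, `COC(=O)[C:2](S(C)(=O)=O)=[N+:1]=[N-:6].FC(F)[C:5]#[CH:8]>>COC(=O)[C@@:2]1(S(C)(=O)=O)[N:1]=[N:6][CH:8]=[C:5]1C(F)F`, C2-C5 and N6-C8 form, and the product `COC(=O)[C@@:2]1(S(C)(=O)=O)[N:1]=[N:6][CH:8]=[C:5]1C(F)F` has C5 next to C2. Each drawn product holds a ring of five atoms.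

From these structures the forecaster reasoned that C2 would have to become a quaternary carbon. The forecaster argued that its ester and sulfonyl groups would press against the difluoromethyl group if C2 bonded to C5. A bond from C2 to the bare C8 should avoid that contact, in the forecaster's view. It reasoned that C2 would keep what nucleophilic character the dipole has and would seek C8 as the exposed, electrophilic terminus of the polarised triple bond. The forecaster judged that N6 would then close onto C5, which it mistook for a carbon that should tolerate developing positive character through its substituent; the difluoromethyl group in fact withdraws electrons and destabilises positive charge there. The forecaster expected that the substituted carbon at nitrogen path would have the lower barrier and would lie below the other by a clear margin.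

Unless something else is named, an energy here is an electronic energy at ωB97M-V/def2-TZVP on geometries from B3LYP-D3(BJ)/def2-SVP in the gas phase, and a barrier is counted from the separated molecules. The blind forecast that the substituted carbon at nitrogen path would have the lower barrier does not hold: the barrier in electronic energy above the separated molecules at ωB97M-V/def2-TZVP//B3LYP-D3(BJ)/def2-SVP in the gas phase on the substituted carbon at carbon path, 17.6 kcal/mol, is lower than that on the substituted carbon at nitrogen path, 19.1 kcal/mol. On the size of the gap, the blind forecast of 3.0 kcal/mol for the gap by which the substituted carbon at nitrogen path would lie below the other, both barriers taken in electronic energy above the separated molecules at ωB97M-V/def2-TZVP//B3LYP-D3(BJ)/def2-SVP in the gas phase, came out 4.5 kcal/mol too large.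

Next come the transition states themselves. In both, the ester carbonyl group is s-trans to the reacting C2-N1 double bond, and on the substituted carbon at carbon path the reacting atoms form a ring of five atoms. By bond order is meant the Wiberg bond order in the IAO basis, at B3LYP-D3(BJ)/def2-SVP. C2-C8 has covered 31% of the way to its product bond order at the transition state of the substituted carbon at nitrogen path, and N6-C5 has covered 24% of the way to its product bond order. The second path pairs the same four atoms the other way round. C2-C5 has covered 29% of the way to its product bond order at the transition state of the substituted carbon at carbon path, and N6-C8 has covered 29% of the way to its product bond order. N6-C8 and C2-C5 are about equally far along at the transition state of the substituted carbon at carbon path.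

With both saddle points described, the energies can be set side by side. The barrier in electronic energy above the separated molecules at ωB97M-V/def2-TZVP//B3LYP-D3(BJ)/def2-SVP in the gas phase of the substituted carbon at carbon path lies 1.5 kcal/mol below that of the substituted carbon at nitrogen path. The substituted carbon at carbon path is favoured over the substituted carbon at nitrogen path, of the paths computed.

What sets the two transition states apart? The first question is where each stands along its path. The transition state is early in both paths. For overall progress, the mean share of their change in bond order that the two forming bonds have made at the transition state of the substituted carbon at nitrogen path, 28%, and that at the transition state of the substituted carbon at carbon path, 29%, are about the same. A separate question is how evenly the two new bonds grow. The synchronicity at the transition state of the substituted carbon at nitrogen path, 0.88, is smaller than that at the transition state of the substituted carbon at carbon path, 0.99. At the far end of each path lies its ring product. The reaction energy in electronic energy between the separate, relaxed molecules of the two sides at ωB97M-V/def2-TZVP//B3LYP-D3(BJ)/def2-SVP in the gas phase on the substituted carbon at nitrogen path, -50.3 kcal/mol, and that on the substituted carbon at carbon path, -50.5 kcal/mol, are about the same. One further comparison remains for the same two transition states. The barrier in electronic energy above the separated molecules at B3LYP-D3(BJ)/def2-SVP in the gas phase on the substituted carbon at carbon path, 9.7 kcal/mol, is lower than that on the substituted carbon at nitrogen path, 13.6 kcal/mol.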